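`CC[C:2]([CH2:6]C)([O-:7])[C:9](COC)=[O:8]`

Two bonds have to be made and broken in this step: C6-C9 forms and C2-C6 breaks. The reaction as drawn is `CC[C:2]([CH2:6]C)([O-:7])[C:9](COC)=[O:8]>>CC[C:2](=[O:7])[C@@:9](COC)([CH2:6]C)[O-:8]`. The step drawn here, read from left to right, is an alpha-ketol rearrangement of an alkoxide, a carbon group passing from the carbinol carbon to the carbonyl carbon.

In the reactant, C2 carries the alkoxide oxygen O7, which holds the negative charge, and two ethyl groups, one of them attached through its methylene carbon C6. C2 is also bonded to C9, a carbonyl carbon that is double-bonded to O8 and carries a methoxymethyl group. In the product, C6 stands on C9, and the methyl group on C6 has come with it. C9 now carries O8 as the alkoxide oxygen with the negative charge, the methoxymethyl group, the ethyl group and C2, so four different groups surround it. C2 keeps its remaining ethyl group and its link to C9, and it is now a ketone carbon, double-bonded to O7. In the same step, O7-C2 rises to a double bond and C9-O8 drops to a single bond. Each side of the drawing bears one negative charge, on O7 on the left and on O8 on the right.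

The drawings leave open the height of the barrier and the place of the transition state on the path. For the path, unless the sentence names something else, read every energy as electronic energy at B3LYP-D3(BJ)/ma-def2-SVP (with p functions on hydrogen) in a conductor-like polarizable continuum model of water and every barrier as measured from the minimum at the reactant end of the path; the geometries were optimised in that medium too. Throughout, bond orders are Wiberg bond orders in the IAO basis.

The atom to watch is C6, which is bonded to C2 on the left of the drawing and to C9 on the right. At 3% of the stretch of the path in which the bonds change, the electronic energy at B3LYP-D3(BJ)/ma-def2-SVP (with p functions on hydrogen) in a conductor-like polarizable continuum model of water is 7.8 kcal/mol above the minimum at the reactant end of the path, with C6-C9 at 2.32 Å (bond order 0.05), C2-C6 at 1.63 Å (0.86).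

Where does the transition state lie? The transition state lies at 50% of the stretch of the path in which the bonds change. How high is the barrier? The calculation gives a barrier of 19.1 kcal/mol above the minimum at the reactant end of the path, in electronic energy at B3LYP-D3(BJ)/ma-def2-SVP (with p functions on hydrogen) in a conductor-like polarizable continuum model of water. Right beside it stands a barrier of 23.0 kcal/mol above the minimum at the reactant end of the path, in electronic energy at ωB97M-V/def2-TZVP//B3LYP-D3(BJ)/ma-def2-SVP (with p functions on hydrogen) in a conductor-like polarizable continuum model of water. How far have the forming and breaking bonds changed at the transition state? At the transition state the two forming and breaking bonds stand, on average, at 48% of their change in bond order; under 40% counts as early and over 60% as late, so it is central; the per cent of the stretch measures something else, the place on the way. The path runs in one stage.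

The atom to look at next is C9, which holds C6 in the product and carries O8. At 100% of the stretch of the path in which the bonds change, the electronic energy at B3LYP-D3(BJ)/ma-def2-SVP (with p functions on hydrogen) in a conductor-like polarizable continuum model of water is 3.7 kcal/mol above the minimum at the reactant end of the path, with C6-C9 at 1.60 Å (bond order 0.89), C2-C6 at 2.36 Å (0.03). The point at 100% of that stretch is not the path's end: its energy stands 5.9 kcal/mol above the minimum at the product end of the path. The computed step has a reaction energy that comes to -2.2 kcal/mol between the minima at the two ends of the path, in electronic energy at B3LYP-D3(BJ)/ma-def2-SVP (with p functions on hydrogen) in a conductor-like polarizable continuum model of water.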